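What barriers do the two orientations of the cycloaddition of the ylide `[CH2-]/[N+](C)=C/C` to the alkyne `C#CCCOC(C)=O` have, and what can be said of their transition states?

Start with the groups on the reacting atoms. In `C/[N+:5]([CH2-:6])=[CH:4]\C` the nitrogen N5 bears a methyl group and stands between two carbon ends: C6 is a bare methylene, and C4 is a methine carrying a methyl group. In `CC(=O)OCC[C:8]#[CH:3]` the triple bond links C8, which carries the chain ending in the ester group, to C3, which carries only hydrogen. Two saturated carbons separate the ester group from the triple bond.

Each end of the ylide can therefore meet either end of the alkyne. The substituted carbon at substituted carbon path, `C/[N+:5]([CH2-:6])=[CH:4]\C.CC(=O)OCC[C:8]#[CH:3]>>CC(=O)OCC[C:8]1=[CH:3][CH2:6][N:5](C)[C@H:4]1C`, forms C4-C8 and C6-C3 and gives `CC(=O)OCCC1=CCN(C)[C@H]1C`. The substituted carbon at unsubstituted carbon path, `C/[N+:5]([CH2-:6])=[CH:4]\C.CC(=O)OCC[C:8]#[CH:3]>>CC(=O)OCC[C:8]1=[CH:3][C@@H:4](C)[N:5](C)[CH2:6]1`, forms C4-C3 and C6-C8 and gives `CC(=O)OCC[C:8]1=[CH:3][C@@H:4](C)[N:5](C)[CH2:6]1`. In both products C4-N5 drops to a single bond, and the triple bond has become a double bond in the ring.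

The forecaster reasoned that the ester group would polarize the triple bond only weakly. On the path joining C4 to C8, the methyl group on C4 would meet the chain on C8 at the forming bond. On the path joining C4 to C3, each substituent would face a hydrogen. The forecaster thought that the head-on arrangement would cost more. The forecaster argued that C4 would be the more nucleophilic end and that C3 would be the better acceptor site. The forecaster expected that the substituted carbon at unsubstituted carbon path would have the lower barrier.

Energies are given in electronic energy at ωB97M-V/def2-TZVP//B3LYP-D3(BJ)/def2-SVP in the gas phase and a barrier is counted from the separated molecules, unless something else is named. The blind forecast that the substituted carbon at unsubstituted carbon path would have the lower barrier does not hold: the barrier in electronic energy above the separated molecules at ωB97M-V/def2-TZVP//B3LYP-D3(BJ)/def2-SVP in the gas phase on the substituted carbon at substituted carbon path, -1.6 kcal/mol, and that on the substituted carbon at unsubstituted carbon path, -1.6 kcal/mol, are about the same.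

Now the saddle points, where on each path the reacting atoms form a ring of five atoms. For the path joining C4 to C8, the optimised structure shows lengths of 2.60 Å for C4-C8 and 2.55 Å for C6-C3 at the transition state of the substituted carbon at substituted carbon path. Which of the two new contacts is the closer? C6-C3 at the transition state of the substituted carbon at substituted carbon path, 2.55 Å, is shorter than C4-C8, 2.60 Å. By bond order is meant the Wiberg bond order in the IAO basis, at B3LYP-D3(BJ)/def2-SVP. On that measure, C4-C8 stands at 16% of its change in bond order at the transition state of the substituted carbon at substituted carbon path, and C6-C3 stands at 18% of its change in bond order. C6-C3 and C4-C8 are about equally far along at the transition state of the substituted carbon at substituted carbon path.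

The other route joins C4 to C3 and C6 to C8. Its optimised structure shows lengths of 2.56 Å for C4-C3 and 2.59 Å for C6-C8 at the transition state of the substituted carbon at unsubstituted carbon path. Set side by side, C4-C3 at the transition state of the substituted carbon at unsubstituted carbon path, 2.56 Å, and C6-C8, 2.59 Å, are about the same. By bond order, C4-C3 stands at 16% of its change in bond order at the transition state of the substituted carbon at unsubstituted carbon path, and C6-C8 stands at 16% of its change in bond order. At the transition state of the substituted carbon at unsubstituted carbon path, C4-C3 and C6-C8 are about equally far along.

With both saddle points described, the two barriers can be put on one scale. The barrier in electronic energy above the separated molecules at ωB97M-V/def2-TZVP//B3LYP-D3(BJ)/def2-SVP in the gas phase of the substituted carbon at unsubstituted carbon path and that of the substituted carbon at substituted carbon path lie 0.0 kcal/mol apart, which counts as about the same. The substituted carbon at substituted carbon path and the substituted carbon at unsubstituted carbon path lie too close to name a winner.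

Where do the saddle points lie on the way from the separated molecules to the products? The transition state is early in both paths.

The two rings differ in the placing of their groups. In one product the methyl-bearing C4 stands next to the chain-bearing C8; in the other, C4 stands next to C3, and C6 next to C8. How do these two products compare in energy? The reaction energy in electronic energy between the separate, relaxed molecules of the two sides at ωB97M-V/def2-TZVP//B3LYP-D3(BJ)/def2-SVP in the gas phase on the substituted carbon at substituted carbon path, -92.3 kcal/mol, and that on the substituted carbon at unsubstituted carbon path, -91.6 kcal/mol, are about the same.

The barriers have a second reading, in which the barrier in electronic energy above the separated molecules at B3LYP-D3(BJ)/def2-SVP in the gas phase on the substituted carbon at substituted carbon path, -3.9 kcal/mol, and that on the substituted carbon at unsubstituted carbon path, -3.6 kcal/mol, are about the same.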